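Start at the reactant end of the path, with the two molecules as drawn on the left here: `C/[N+:6]([O-:5])=[CH:2]/C1CC1.N#CC[N:9]=[CH2:7]>>C[N:6]1[O:5][CH2:7][N:9](CC#N)[C@@H:2]1C1CC1`. As drawn, from left to right, this step is a 1,3-dipolar cycloaddition of a nitrone to an imine.

Take the nitrone. N6 carries a methyl group and a formal positive charge, O5 is bonded to N6 and carries a formal negative charge, and N6 is double-bonded to C2. C2 holds one hydrogen and a cyclopropyl group, a three-membered ring. Keep your eye on N6: it is the middle atom of the dipole, with O5 and C2 at its two sides. Now take the imine, the other partner. C7 is a methylene end, double-bonded to N9, and N9 bears the cyanomethyl group.

On the right you see a five-membered ring. Walk round it and you meet N6, O5, C7, N9 and C2, then N6 again. Compare the two sides and you can name the changes yourself. Two bonds form, C2-N9 and O5-C7. C2-N6 drops to a single bond, and N9-C7 drops to a single bond. The methyl group stays on N6, the cyanomethyl group stays on N9, and the cyclopropyl group stays on C2.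

That much you read off the drawing. For the rest you need the calculation, and two conventions. What follows is electronic energy at B3LYP-D3(BJ)/def2-SVP in the gas phase, with each barrier counted from the complex of the two partners, wherever nothing else is named. By bond order is meant the Wiberg bond order in the IAO basis. The path has a single stage.

Now watch two pairs of atoms, C2 with N9 and O5 with C7. 1% into the stretch of the path in which the bonds change, the electronic energy at B3LYP-D3(BJ)/def2-SVP in the gas phase stands at 3.6 kcal/mol above the complex of the two partners; C2-N9 is 2.64 Å long (bond order 0.05), O5-C7 is 2.42 Å long (0.11).

Where does the transition state lie? The transition state lies at 57% of the stretch of the path in which the bonds change. How high does it stand? The climb to it comes out as a barrier of 16.1 kcal/mol above the complex of the two partners, in electronic energy at B3LYP-D3(BJ)/def2-SVP in the gas phase, and beside it stands a barrier of 16.8 kcal/mol above the complex of the two partners, in electronic energy at ωB97M-V/def2-TZVP//B3LYP-D3(BJ)/def2-SVP in the gas phase. And how far have the two forming bonds come there? At the transition state the two forming bonds stand, on average, at 46% of their change in bond order; under 40% counts as early and over 60% as late, so it is central; the per cent of the stretch measures something else, the place on the way. Its shape is endo: the cyanomethyl group on N9, the partner imine's nitrogen, points to the side of the dipole's middle atom, N6.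

And toward the close of the stretch, what lengths and bond orders have C2-N9 and O5-C7 reached? 98% into the stretch of the path in which the bonds change, the electronic energy at B3LYP-D3(BJ)/def2-SVP in the gas phase stands at 3.9 kcal/mol below the complex of the two partners; C2-N9 is 1.52 Å long (bond order 0.92), O5-C7 is 1.51 Å long (0.88). The path goes on beyond the point at 98% of that stretch: the energy there is still 5.7 kcal/mol above the minimum at the product end of the path. The step carries a -9.6 kcal/mol reaction energy between the minima at the two ends of the path, in electronic energy at B3LYP-D3(BJ)/def2-SVP in the gas phase.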